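`[N-:2]=[N+:9]=[O:8].O=C1N(C2CC2)C(=O)[CH:6]=[CH:3]1`

Each reacting carbon of these imides, C3 and C6, carries one hydrogen and stands next to a ring carbonyl carbon, and both carbonyl carbons are bonded to the imide nitrogen. The second partner, `[N-:2]=[N+:9]=[O:8]`, is the same in all four members: a chain of three atoms with N2 at one end, N9 in the middle and O8 at the other end. As drawn, N2 bears the negative formal charge and N9 the positive one. The reaction, written out for the cyclopropyl member, is `[N-:2]=[N+:9]=[O:8].O=C1N(C2CC2)C(=O)[CH:6]=[CH:3]1>>O=C1N(C2CC2)C(=O)[C@H:6]2[N:2]=[N:9][O:8][C@@H:3]12`. Two bonds form, O8-C3 and N2-C6, and the atoms O8, N9, N2, C6 and C3 make up a ring of five atoms at the transition state. C3-C6 drops to a single bond, and O8-N9 drops to a single bond as well. In the drawn product the new ring is fused to the imide ring along C3-C6. The imide nitrogen and its substituent take part in none of the bonds that change.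

What differs from member to member is the group on that nitrogen. The nitrogen stands two bonds from C3 and two bonds from C6, so the varied group touches neither reacting carbon. In `O=C1C=CC(=O)N1C1CC1` the nitrogen bears the cyclopropyl group, a three-membered carbon ring joined through one of its ring carbons. In `CC(C)N1C(=O)C=CC1=O` it bears the isopropyl group, whose attached carbon holds two methyl groups. In `C=CCN1C(=O)C=CC1=O` the allyl group reaches the nitrogen through a methylene carbon that carries a carbon-carbon double bond. In `COC(=O)CN1C(=O)C=CC1=O` the (methoxycarbonyl)methyl group also reaches it through a methylene carbon, and this one carries the carbonyl carbon of a methyl ester. The four members therefore fall into two pairs by the atom on nitrogen: a methine carbon in the cyclopropyl and isopropyl members, a methylene carbon in the allyl and (methoxycarbonyl)methyl members. In the methylene pair, the next atom outward is a doubly bonded carbon.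

From the structures one would expect the group to act on the double bond only through the nitrogen lone pair and the two carbonyls. The forecaster mistakenly reasoned that the three-atom partner would need an electron-poor alkene (nitrous oxide is in fact an electrophilic dipole that generally prefers electron-rich ones), and inferred that a group draining density from the imide ring would lower the barrier. On the forecaster's premise, a group pushing density into the ring should raise it. The forecaster judged that the ester would pull on the nitrogen by induction and leave the double bond most electron-deficient. The forecaster expected that the (methoxycarbonyl)methyl member would have the lowest barrier. The allyl member was thought to come next, with a vinyl unit that should withdraw weakly by induction. The cyclopropyl group should donate somewhat through its bent bonds, and that donation should, on the same premise, work against the reaction. The isopropyl group should release electrons most strongly of the four, and the forecaster expected that it would give the highest barrier.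

Energies come in at this point. What follows is electronic energy at ωB97M-V/def2-TZVP on geometries from B3LYP-D3(BJ)/def2-SVP in the gas phase wherever nothing else is named, with each barrier counted from the separated molecules. The blind forecast that the barriers would rise in the order the (methoxycarbonyl)methyl member, the allyl member, the cyclopropyl member and the isopropyl member stays open: the calculation does not settle it: in rising order of the barrier in electronic energy above the separated molecules at ωB97M-V/def2-TZVP//B3LYP-D3(BJ)/def2-SVP in the gas phase: the (methoxycarbonyl)methyl member, 28.5 kcal/mol, and the isopropyl member, 29.1 kcal/mol, and the cyclopropyl member, 29.2 kcal/mol, and the allyl member, 29.3 kcal/mol, about the same. The calculation finds a range of 0.8 kcal/mol between the lowest and the highest value of the barrier in electronic energy above the separated molecules at ωB97M-V/def2-TZVP//B3LYP-D3(BJ)/def2-SVP in the gas phase in the series.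

Which other quantity changes from member to member? The reaction energy is the next to ask about. In rising order of the reaction energy in electronic energy between the separate, relaxed molecules of the two sides at ωB97M-V/def2-TZVP//B3LYP-D3(BJ)/def2-SVP in the gas phase: the (methoxycarbonyl)methyl member, -8.1 kcal/mol, and the isopropyl member, -8.0 kcal/mol, and the allyl member, -7.9 kcal/mol, and the cyclopropyl member, -7.9 kcal/mol, about the same. By bond order is meant the Wiberg bond order in the IAO basis, by charge the IAO charge, at B3LYP-D3(BJ)/def2-SVP.

How far apart are the atoms of the two forming bonds at the transition state? For the two members with a methine carbon on the imide nitrogen, the geometry shows O8-C3 at 2.03 Å and N2-C6 at 1.98 Å at the transition state of the cyclopropyl member and O8-C3 at 2.03 Å and N2-C6 at 1.98 Å at the transition state of the isopropyl member. The two members with a methylene carbon there have O8-C3 at 2.03 Å and N2-C6 at 1.98 Å at the transition state of the allyl member and O8-C3 at 2.00 Å and N2-C6 at 1.97 Å at the transition state of the (methoxycarbonyl)methyl member. The transition state is central in all four members.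

Charge is the next quantity, taken at the two ends of the three-atom chain. The calculation places -0.25 e on O8 at the transition state of the cyclopropyl member, beside -0.14 e on N2. The same two atoms carry -0.26 e on O8 at the transition state of the isopropyl member and -0.14 e on N2. Next comes -0.26 e on O8 at the transition state of the allyl member, with -0.13 e on N2. The remaining pair of values is -0.25 e on O8 at the transition state of the (methoxycarbonyl)methyl member and -0.13 e on N2. On the two carbons of the imide ring, the charges include -0.11 e on C3 at the transition state of the cyclopropyl member and -0.18 e on C6, and also -0.11 e on C3 at the transition state of the (methoxycarbonyl)methyl member and -0.18 e on C6.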